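`CC[C:3]1=[CH:4][CH:1]=[CH:6][C@@H:7]1[B:2](OC)OC`

Start with the drawing. The dimethoxyboryl group sits on C7, which also carries one hydrogen. Next to C7 stands C3, and C3 carries the ethyl group. The step as drawn: `CC[C:3]1=[CH:4][CH:1]=[CH:6][C@@H:7]1[B:2](OC)OC>>CC[C@@:3]1([B:2](OC)OC)[CH:4]=[CH:1][CH:6]=[CH:7]1`. As drawn, from left to right, this step is a [1,5]-sigmatropic shift of a boryl group around a cyclopentadiene ring. Both sides have a five-membered carbon ring. B2-C3 forms and B2-C7 breaks, so boron moves from C7 to the neighbouring carbon with the ethyl group. In the drawn product C3 carries both the ethyl and the boryl group, and C7 keeps its hydrogen. C3-C4 drops to a single bond, C4-C1 rises to a double bond, C1-C6 drops to a single bond, and C7-C6 rises to a double bond.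

How hard should this be from the structures alone? The forecaster pictured boron sliding across one edge of the ring. It reasoned that the empty p orbital on boron could bridge the two carbons in the transition state. It expected the two methoxy groups to give some density yet leave enough acceptor character for that bridging. A boron shift should therefore need less than a carbon or hydrogen shift on the same ring. The forecaster argued that the ethyl group on a vinylic carbon would stabilize the diene in the reactant. It thought that this help would vanish once the ethyl group sat on saturated C3. It expected the ethyl and boryl groups to press on each other at that quaternary centre. It concluded that the product should lie above the reactant.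

So how high does the saddle point lie? Here the level is ωB97M-V/def2-TZVP//B3LYP-D3(BJ)/def2-SVP in the gas phase, energies are told in electronic energy and a barrier is measured from the reactant at its lowest located minimum, save where something else is named. The calculation gives a barrier of 20.4 kcal/mol in electronic energy above the reactant at its lowest located minimum at ωB97M-V/def2-TZVP//B3LYP-D3(BJ)/def2-SVP in the gas phase. The blind forecast of 14.0 kcal/mol for the barrier in electronic energy above the reactant at its lowest located minimum at ωB97M-V/def2-TZVP//B3LYP-D3(BJ)/def2-SVP in the gas phase came out 6.4 kcal/mol too low.

Now hold the geometries fixed and swap the method. Level after level on the same structures (the saddle point and the minima on both sides, from B3LYP-D3(BJ)/def2-SVP), the barrier in electronic energy above the reactant at its lowest located minimum in the gas phase reads 20.6 kcal/mol at B3LYP-D3(BJ)/def2-SVP, 17.6 kcal/mol at PBE0-D3(BJ)/def2-SVP, 21.8 kcal/mol at ωB97X-D/6-311+G(d,p) and 20.4 kcal/mol at ωB97M-V/def2-TZVP. Two shifts are worth keeping for later. From B3LYP-D3(BJ)/def2-SVP to PBE0-D3(BJ)/def2-SVP//B3LYP-D3(BJ)/def2-SVP the barrier, counted from the reactant at its lowest located minimum, falls by 3.0 kcal/mol; both barriers are in electronic energy in the gas phase. In the other direction, from B3LYP-D3(BJ)/def2-SVP to ωB97X-D/6-311+G(d,p)//B3LYP-D3(BJ)/def2-SVP the barrier, counted from the reactant at its lowest located minimum, rises by 1.2 kcal/mol; both barriers are in electronic energy in the gas phase.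

Continuum solvent comes last. The barrier, counted from the reactant at its lowest located minimum, falls by 1.5 kcal/mol on the way from the gas phase into a conductor-like polarizable continuum model of acetonitrile, at B3LYP-D3(BJ)/def2-SVP, in electronic energy. With the second model of that solvent, the barrier, counted from the reactant at its lowest located minimum, falls by 1.6 kcal/mol on the way from the gas phase into the SMD (solvation model based on density) continuum model of acetonitrile, at B3LYP-D3(BJ)/def2-SVP, in electronic energy. For the other solvent, the barrier, counted from the reactant at its lowest located minimum, moves by 0.8 kcal/mol on the way from the gas phase into a conductor-like polarizable continuum model of toluene, at B3LYP-D3(BJ)/def2-SVP, in electronic energy: the two values count as about the same. With its second model, the barrier, counted from the reactant at its lowest located minimum, moves by 0.5 kcal/mol on the way from the gas phase into the SMD (solvation model based on density) continuum model of toluene, at B3LYP-D3(BJ)/def2-SVP, in electronic energy: the two values count as about the same.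

Where does the step lead? The step shows a 4.8 kcal/mol reaction energy in electronic energy between the minima at the two ends of the path at ωB97M-V/def2-TZVP//B3LYP-D3(BJ)/def2-SVP in the gas phase. The calculation also holds a 5.8 kcal/mol reaction energy in electronic energy between the minima at the two ends of the path at B3LYP-D3(BJ)/def2-SVP in the gas phase. The same step carries a 5.2 kcal/mol reaction energy in electronic energy between the reactant and the product, each at its lowest located minimum at ωB97M-V/def2-TZVP//B3LYP-D3(BJ)/def2-SVP in the gas phase. The blind forecast of 3.0 kcal/mol for the reaction energy in electronic energy between the reactant and the product, each at its lowest located minimum at ωB97M-V/def2-TZVP//B3LYP-D3(BJ)/def2-SVP in the gas phase came out 2.2 kcal/mol too low.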